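`c1cc(/[CH:8]=[CH:6]/[CH2:5][O:1][C:2]#[N:9])ccn1`

I start with the bonds. N9-C8 forms. O1-C5 breaks. Those are the two changes in connectivity, one of each kind.

I write the reactant down with its labels: `c1cc(/[CH:8]=[CH:6]/[CH2:5][O:1][C:2]#[N:9])ccn1`. O1 carries the cyano group, C2 with N9 at its end. O1 is also joined to the methylene carbon C5. C5 is joined to C6, and C6 is doubly bonded to C8. C8 bears the pyridine ring.

Now the product: `c1cc([C@H:8]([N:9]=[C:2]=[O:1])[CH:6]=[CH2:5])ccn1`. N9 is joined to C8 there, and C8 is a stereocentre. The group on C8 is now an isocyanate. C5 has become a terminal methylene end.

The other bonds go along. C2-O1 rises to a double bond. C5-C6 rises to a double bond. N9-C2 drops to a double bond. C6-C8 drops to a single bond. I count six atoms that take part: O1, C2, N9, C8, C6, C5. At the saddle point the reacting atoms form a ring of six atoms.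

The whole step in one line is `c1cc(/[CH:8]=[CH:6]/[CH2:5][O:1][C:2]#[N:9])ccn1>>c1cc([C@H:8]([N:9]=[C:2]=[O:1])[CH:6]=[CH2:5])ccn1`.

The pyridine ring is untouched. I leave it alone.

Now I need energies, and I fix the convention once: the level is B3LYP-D3(BJ)/def2-SVP in the gas phase and the energies are given in electronic energy, unless something else is named; a barrier is counted from the reactant at its lowest located minimum. The saddle point and the minima on both sides were optimised there, and every other level is a single point on those structures.

What is open? How high is the barrier at the geometry's own level? What do the other two levels make of the same saddle point? What does each level give for the reaction energy?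

Barriers come before anything else. Here keeping the structures of the saddle point and of the minima on both sides as B3LYP-D3(BJ)/def2-SVP gave them, the barrier in electronic energy above the reactant at its lowest located minimum in the gas phase is 14.1 kcal/mol at B3LYP-D3(BJ)/def2-SVP, 11.7 kcal/mol at B3LYP-D3(BJ)/def2-TZVP and 15.7 kcal/mol at PBE0-D3(BJ)/def2-TZVP.

Next the reaction energies, in the same order of levels. At the geometry's own level I find a reaction energy in electronic energy between the separate, relaxed molecules of the two sides at B3LYP-D3(BJ)/def2-SVP in the gas phase that comes to -26.4 kcal/mol. The next level yields a reaction energy in electronic energy between the separate, relaxed molecules of the two sides at B3LYP-D3(BJ)/def2-TZVP//B3LYP-D3(BJ)/def2-SVP in the gas phase that comes to -24.4 kcal/mol. The third level returns a reaction energy in electronic energy between the separate, relaxed molecules of the two sides at PBE0-D3(BJ)/def2-TZVP//B3LYP-D3(BJ)/def2-SVP in the gas phase that comes to -26.1 kcal/mol.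

Now the shifts of the barrier against the geometry's own level. For the same functional name with the other basis set, set against B3LYP-D3(BJ)/def2-SVP, B3LYP-D3(BJ)/def2-TZVP//B3LYP-D3(BJ)/def2-SVP lowers the barrier, counted from the reactant at its lowest located minimum, by 2.4 kcal/mol, both in electronic energy in the gas phase. For the remaining level, set against B3LYP-D3(BJ)/def2-SVP, PBE0-D3(BJ)/def2-TZVP//B3LYP-D3(BJ)/def2-SVP raises the barrier, counted from the reactant at its lowest located minimum, by 1.6 kcal/mol, both in electronic energy in the gas phase.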